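`C[N@@+:3](CC#N)([CH2:2][C:9]#[CH:1])[O-:8]`

In the reactant, the nitrogen N3 carries four groups: a methyl group, a cyanomethyl group, the oxygen O8 and the methylene carbon C2 of a propargyl group. N3 bears the formal positive charge and O8 the formal negative charge. C2 is joined to the alkyne carbon C9, and C9 is joined to the terminal alkyne carbon C1, which holds one hydrogen. O8 and C1 share no bond here; the chain that links them runs through N3, C2 and C9.

The step as drawn is `C[N@@+:3](CC#N)([CH2:2][C:9]#[CH:1])[O-:8]>>C[N:3](CC#N)[O:8][CH:1]=[C:9]=[CH2:2]`.

The step drawn here, read from left to right, is a [2,3] shift of propargylamine N-oxides to O-allenyl hydroxylamines.

On the right of the arrow, N3 has three neighbours: the methyl carbon, the cyanomethyl carbon and O8. O8 is bonded to both N3 and C1, and the formal charges are gone. The three carbons C1, C9 and C2 now form an allene with a methylene end at C2. As drawn, C1-O8 forms and C2-N3 breaks. C9-C2 rises to a double bond, and C1-C9 goes from a triple bond to a double bond. The methyl and cyanomethyl groups stay on N3 on both sides.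

The path can now be followed from its reactant end. For the numbers along it, unless something else is named, an energy here is an electronic energy at B3LYP-D3(BJ)/def2-SVP in the gas phase, and a barrier is counted from the minimum at the reactant end of the path. Likewise, charges are IAO charges and bond orders are Wiberg bond orders in the IAO basis. How far apart do O8 and C1 stand on the climb, and C2 and N3? At 25% of the stretch of the path in which the bonds change the electronic energy at B3LYP-D3(BJ)/def2-SVP in the gas phase is 11.7 kcal/mol above the minimum at the reactant end of the path, with C1-O8 at 2.66 Å (bond order 0.07), C2-N3 at 1.81 Å (0.62).

Where does the transition state lie? The transition state lies at 46% of the stretch of the path in which the bonds change. Judged by how far the bond changes have come at the transition state, 36% on average (under 40% early, over 60% late), the transition state is early; the per cent of the stretch says where it lies on the way, which is another measure. Along the path the bonds change in one stage.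

How high is this saddle point? The calculation gives a 13.5 kcal/mol barrier in electronic energy above the minimum at the reactant end of the path at B3LYP-D3(BJ)/def2-SVP in the gas phase. Beside it stands a 22.7 kcal/mol barrier in electronic energy above the minimum at the reactant end of the path at ωB97M-V/def2-TZVP//B3LYP-D3(BJ)/def2-SVP in the gas phase.

Beyond the saddle point, the atoms to watch are again O8 and C1, then C2 and N3. What do C1-O8 and C2-N3 look like on the far side of the transition state? At 74% of the stretch of the path in which the bonds change the electronic energy at B3LYP-D3(BJ)/def2-SVP in the gas phase is 5.0 kcal/mol above the minimum at the reactant end of the path, with C1-O8 at 1.65 Å (bond order 0.72), C2-N3 at 2.27 Å (0.20).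

And the point at 74% of that stretch is not the path's end: its energy stands 27.7 kcal/mol above the minimum at the product end of the path. The calculation closes the step with a reaction energy of -22.7 kcal/mol in electronic energy between the minima at the two ends of the path at B3LYP-D3(BJ)/def2-SVP in the gas phase. This step's reaction energy is better taken from ωB97M-V/def2-TZVP, which on the same geometries gives -17.1 kcal/mol.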